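`Br[C:8](=[CH2:5])[CH:3]=[O:1].C1C[CH:9]=[CH:7]O1`

How does the barrier of this ring-forming reaction change when the group on C8 is swapped, and what else changes along with it?

Let us start at that one position. C8 carries a bromo, a fluoro, a chloro or an ethyl group, and everything else in the four reactions stays as drawn. The four varied reactants are `C=C(Br)C=O`, `C=C(F)C=O`, `C=C(Cl)C=O` and `C=C(C=O)CC`, and each of them meets the same partner, `C1=COCC1`.

Write one pair out with its labels. In `Br[C:8](=[CH2:5])[CH:3]=[O:1]`, C8 is joined to C3 and, by a double bond, to the methylene carbon C5, while C3 is double-bonded to O1. In `C1C[CH:9]=[CH:7]O1`, a five-membered ring holds the double bond between C7 and C9, and C7 is the carbon next to the ring oxygen.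

What happens is the same in all four, and the bromo member can stand for them: `Br[C:8](=[CH2:5])[CH:3]=[O:1].C1C[CH:9]=[CH:7]O1>>Br[C:8]1=[CH:3][O:1][C@@H:9]2CCO[C@@H:7]2[CH2:5]1`. Two new bonds form, C5-C7 and O1-C9. C8-C3 rises to a double bond, while C5-C8, C3-O1 and C7-C9 each drop to a single bond. At the transition state the reacting atoms O1, C3, C8, C5, C7 and C9 form a ring of six atoms. The five-membered ring of the partner stays intact in the product, and it shares C7 and C9 with the new ring.

Now look at where the variation sits. C8 is one of those six ring atoms, but it takes up neither of the new bonds. It stands between C3 and C5, and C5 is the atom that bonds to C7. The varied group is attached to C8 and is no member of the ring. As drawn, the members fall into two sets: the bromo, fluoro and chloro groups are bound to position 8 through a halogen atom, and the ethyl group through a carbon atom. In each product the group stands on C8, which is double-bonded to C3.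

That leaves three things to ask. How high is the barrier in each member? How far have the two new bonds come at the transition state? Which other quantity goes along with the barrier?

A word on the energies: energies are given in electronic energy at ωB97M-V/def2-TZVP//B3LYP-D3(BJ)/def2-SVP in the gas phase, unless something else is named, and a barrier is counted from the separated molecules. The members are compared by their endo transition states, and the exo ones are left out. The lowest barriers in electronic energy above the separated molecules at ωB97M-V/def2-TZVP//B3LYP-D3(BJ)/def2-SVP in the gas phase in the series are about the same: 24.9 kcal/mol for the bromo member and 25.0 kcal/mol for the chloro member. Turning to fluoro, the calculation arrives at a barrier of 27.9 kcal/mol in electronic energy above the separated molecules at ωB97M-V/def2-TZVP//B3LYP-D3(BJ)/def2-SVP in the gas phase for the fluoro member. The ethyl group, attached through carbon, comes with a barrier of 28.9 kcal/mol in electronic energy above the separated molecules at ωB97M-V/def2-TZVP//B3LYP-D3(BJ)/def2-SVP in the gas phase for the ethyl member. All four span a range of 4.0 kcal/mol between the lowest and the highest value of the barrier in electronic energy above the separated molecules at ωB97M-V/def2-TZVP//B3LYP-D3(BJ)/def2-SVP in the gas phase in the series.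

Now the saddle point itself. One convention for what comes next: charges are IAO charges and bond orders are Wiberg bond orders in the IAO basis, at B3LYP-D3(BJ)/def2-SVP. How far along is the reaction when it reaches the top of the climb? The transition state is early in all four members. The two forming bonds can be read side by side: the optimised structures have lengths of 2.00 Å for C5-C7 and 2.23 Å for O1-C9 at the transition state of the bromo member and lengths of 2.01 Å for C5-C7 and 2.21 Å for O1-C9 at the transition state of the chloro member. The remaining two have lengths of 2.04 Å for C5-C7 and 2.16 Å for O1-C9 at the transition state of the fluoro member and lengths of 2.03 Å for C5-C7 and 2.18 Å for O1-C9 at the transition state of the ethyl member.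

Which of the two new bonds has come further in the bromo, chloro and ethyl members? At the transition state of the bromo member, C5-C7 is further along than O1-C9, and at the transition state of the chloro member, O1-C9 is less advanced than C5-C7. C5-C7 is further along than O1-C9 at the transition state of the ethyl member.

Does the O1-C9 distance go along with the barrier here?

Among the four members, in every pair that differs in both, the lower barrier in electronic energy above the separated molecules at ωB97M-V/def2-TZVP//B3LYP-D3(BJ)/def2-SVP in the gas phase goes with the longer O1-C9 distance at the transition state; in one further pair the barrier differs though that distance does not.

Next comes a charge, on the methylene carbon C5, the atom right beside the varied position. The calculation lines the members up, in rising order of the charge on C5 at the transition state: the fluoro member, -0.26 e; the chloro member, -0.23 e, and the bromo member, -0.22 e, and the ethyl member, -0.22 e, about the same.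

Now the reaction energies. In the calculation, in rising order of the reaction energy in electronic energy between the separate, relaxed molecules of the two sides at ωB97M-V/def2-TZVP//B3LYP-D3(BJ)/def2-SVP in the gas phase: the bromo member, -31.8 kcal/mol, and the chloro member, -31.8 kcal/mol, about the same; the fluoro member, -29.5 kcal/mol, and the ethyl member, -28.5 kcal/mol, about the same.

Does the reaction energy go along with the barrier here?

Among the four members, in every pair that differs in both, the lower barrier in electronic energy above the separated molecules at ωB97M-V/def2-TZVP//B3LYP-D3(BJ)/def2-SVP in the gas phase goes with the lower reaction energy between the separate, relaxed molecules of the two sides.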